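Which bonds change when the boron compound `CO[B:5]([CH2:3][C:4]#[C:8]c1ccco1)OC` meets formaldehyde `[CH2:2]=[O:1]`, in what sequence, and how high is the barrier?

Boron B5 carries two methoxy groups and the methylene carbon C3. C3 is bonded to the alkyne carbon C4, and the other alkyne carbon, C8, bears the furan ring. In formaldehyde, C2 is the carbonyl carbon and O1 is its oxygen. The reaction as drawn is `CO[B:5](OC)[CH2:3][C:4]#[C:8]c1ccco1.[CH2:2]=[O:1]>>CO[B:5](OC)[O:1][CH2:2][C:8](c1ccco1)=[C:4]=[CH2:3]`. The step drawn here, read from left to right, is a propargylboration of an aldehyde, in which the far end of the triple bond takes the carbonyl carbon over a ring of six. Two bonds form, C8-C2 and B5-O1, and C3-B5 breaks. C4-C3 rises to a double bond, C4-C8 drops from a triple to a double bond, and O1-C2 drops to a single bond.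

The forecaster reasoned that electrons would flow around the closed ring and that nothing ionic would be set free, so the path should run in one stage. The forecaster thought that the two methoxy groups would dull the Lewis acidity of boron and raise the barrier. The forecaster judged that the furyl ring on C8 should help the attack on the carbonyl and that formaldehyde should be an eager electrophile. The barrier was expected to come from a balance of the deactivated boron against this electrophile. The forecaster reasoned that boron would become four-coordinate before it released C3, so C8-C2 should change before C3-B5. For a rearrangement of this kind the saddle should sit near the middle of the path.

Now to the calculation. Energies are given in electronic energy at B3LYP-D3(BJ)/def2-SVP in the gas phase, unless something else is named, and a barrier is counted from the complex of the two partners. The charges are IAO charges and the bond orders are of Wiberg's kind, in the IAO basis.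

Where does the transition state lie? The transition state lies at 50% of the stretch of the path in which the bonds change. The bonds to look at there are C8-C2, B5-O1 and C3-B5: at 50% of the stretch of the path in which the bonds change the electronic energy at B3LYP-D3(BJ)/def2-SVP in the gas phase is 8.2 kcal/mol above the complex of the two partners, with C8-C2 at 2.27 Å (bond order 0.26), B5-O1 at 1.59 Å (0.65), C3-B5 at 1.75 Å (0.67). As to its place on the path, the blind forecast that the transition state would be central does not hold: judged by how far the bond changes have come at the transition state, 37% on average (under 40% early, over 60% late), the transition state is early; the per cent of the stretch says where it lies on the way, which is another measure.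

How high is the barrier? The calculation gives a barrier in electronic energy above the complex of the two partners at ωB97M-V/def2-TZVP//B3LYP-D3(BJ)/def2-SVP in the gas phase that comes to 10.7 kcal/mol. The path itself has a barrier in electronic energy above the complex of the two partners at B3LYP-D3(BJ)/def2-SVP in the gas phase that comes to 8.2 kcal/mol. For that climb, the blind forecast of 17.0 kcal/mol for the barrier in electronic energy above the complex of the two partners at B3LYP-D3(BJ)/def2-SVP in the gas phase came out 8.8 kcal/mol too high.

Do the bonds change together or one after the other? Along the path B5-O1 changes before C3-B5. C8-C2, like B5-O1, is a bond that joins the two molecules. The blind forecast that C8-C2 would change before C3-B5 along the path does not hold: along the path C8-C2 and C3-B5 change together. The forecast that the path would run in one stage holds: the path runs in one stage.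

Next come the same three bonds, C8-C2, B5-O1 and C3-B5, at a point beyond the saddle: at 99% of the stretch of the path in which the bonds change the electronic energy at B3LYP-D3(BJ)/def2-SVP in the gas phase is 22.3 kcal/mol below the complex of the two partners, with C8-C2 at 1.57 Å (bond order 0.92), B5-O1 at 1.38 Å (1.06), C3-B5 at 2.41 Å (0.09). The point at 99% of that stretch is not the path's end: its energy stands 19.2 kcal/mol above the minimum at the product end of the path. The step carries a reaction energy in electronic energy between the minima at the two ends of the path at B3LYP-D3(BJ)/def2-SVP in the gas phase that comes to -41.5 kcal/mol.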